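The reactant `Cc1cc[nH:4][cH:1]1` is a five-membered ring of four carbons and one nitrogen. N4 carries one hydrogen of its own. C1, bonded directly to N4, carries H1, and the ring carbon on the other side of C1 bears the methyl group. In the product `CC1=[C-:1][NH2+:4]C=C1` the nitrogen holds two hydrogens and a formal positive charge, while C1 has no hydrogen and a formal negative charge. The whole change, `Cc1cc[nH:4][cH:1]1>>CC1=[C-:1][NH2+:4]C=C1`, is a shift of one hydrogen between neighbouring ring atoms. C1-H1 breaks. N4-H1 forms. The three reacting atoms C1, N4 and H1 make up a ring of three atoms at the transition state, and no second molecule takes part.

What would one expect from these structures alone? The forecaster reasoned that the nitrogen lone pair would be tied up in the new bond to H1. It reasoned that the cyclic six-electron stabilisation of the ring would be given up along the way. A hydrogen bridging two adjacent ring atoms was expected to be costly, and the barrier was guessed accordingly. The forecaster judged that the product would lie well above the reactant, so the transition state should look like the product. The forecaster argued that the old bond would have to lengthen before the new one could gain strength, so that C1-H1 should change before N4-H1. The forecaster pictured a smooth passage with no intermediate on the way.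

Following the path calls for two conventions. On the energies, barriers are counted from the minimum at the reactant end of the path; unless something else is named they are given in electronic energy, in the gas phase, at B3LYP-D3(BJ)/def2-SVP. On the bonding, the bond orders are of Wiberg's kind, in the IAO basis and the charges are IAO charges.

The place to look on the way up is the position of H1 between its two partners, read from both distances. In the calculation, 27% into the stretch of the path in which the bonds change, the electronic energy at B3LYP-D3(BJ)/def2-SVP in the gas phase stands at 76.7 kcal/mol above the minimum at the reactant end of the path; N4-H1 is 1.43 Å long (bond order 0.16), C1-H1 is 1.22 Å long (0.73).

How high does the energy go? The calculation gives a barrier of 91.6 kcal/mol in electronic energy above the minimum at the reactant end of the path at B3LYP-D3(BJ)/def2-SVP in the gas phase. On the same geometries it gives a barrier of 88.2 kcal/mol in electronic energy above the minimum at the reactant end of the path at ωB97M-V/def2-TZVP//B3LYP-D3(BJ)/def2-SVP in the gas phase. On the height, the blind forecast of 70.0 kcal/mol for the barrier in electronic energy above the minimum at the reactant end of the path at B3LYP-D3(BJ)/def2-SVP in the gas phase came out 21.6 kcal/mol too low.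

Where on the path does this maximum lie? According to the calculation, the transition state comes at 59% of the stretch of the path in which the bonds change. On the position, the blind forecast that the transition state would be late holds: judged by how far the bond changes have come, the transition state is late.

The next thing to ask is how the two bonds to H1 share the change. For the old bond, C1-H1 reaches half of its change at 47% of the stretch of the path in which the bonds change. For the new bond, N4-H1 reaches half of its change at 51% of that stretch. The calculation adds that at the transition state, C1-H1 and N4-H1 are about equally far along. On the sequence, the blind forecast that C1-H1 would change before N4-H1 along the path stays open: the calculation does not settle it.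

Beyond the maximum the same two distances are worth reading once again, now near the product end, along with the energy that goes with them. There, 93% into the stretch of the path in which the bonds change, the electronic energy at B3LYP-D3(BJ)/def2-SVP in the gas phase stands at 85.5 kcal/mol above the minimum at the reactant end of the path; N4-H1 is 1.04 Å long (bond order 0.80), C1-H1 is 1.78 Å long (0.07).

What remains is the shape of the profile between the two ends. On that question, the blind forecast that the path would run in one stage holds: the path runs in one stage.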